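`C=[C:4]1C[CH:1]1[N:3]=[N+:8]=[N-:2]>>C=[C:4]1C[CH:1]=[N:3][N:8]=[N:2]1` Of the three nitrogen atoms of the azide group, is it the central one whose charge changes most on the way to the transition state?

As drawn, the reactant `C=[C:4]1C[CH:1]1[N:3]=[N+:8]=[N-:2]` is a three-membered carbon ring that bears an exocyclic methylene group on one ring carbon and an azide group on a neighbouring one. The product `C=[C:4]1C[CH:1]=[N:3][N:8]=[N:2]1` is a six-membered ring holding all three nitrogen atoms, with the methylene group kept. C4-N2 forms and C4-C1 breaks.

The IAO charges on the labelled atoms, at B3LYP-D3(BJ)/def2-SVP, in e, each at the reactant end of the path, at the transition state and at the product end: N2 -0.19, -0.17, -0.12; C4 -0.01, -0.02, 0.08; C1 -0.03, 0.02, 0.04; N3 -0.28, -0.25, -0.19; N8 0.33, 0.14, -0.02. N8 is the central nitrogen of the azide group, drawn with a formal positive charge in the reactant and with none in the product; in the calculation, on the way to the transition state N8 has become more negative by 0.19 e: the largest such shift among the labelled atoms.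

Bond by bond, the Wiberg order (IAO basis, at B3LYP-D3(BJ)/def2-SVP) at the reactant end of the path, the transition state, the product end: C4-N2 0.01, 0.49, 1.08; C4-C1 0.98, 0.69, 0.01; N8-N2 2.30, 2.00, 1.84; C1-N3 0.98, 1.21, 1.88; N8-N3 1.53, 1.38, 1.05. A synchronicity of 1 would mean that the bonds that form or break (C4-N2 and C4-C1) have all gone through the same share of their change in bond order at the transition state; it is 0.81, and the bonds that only change their order are not counted in it. C4 is the ring carbon that bears the methylene group, and N2 is the terminal nitrogen of the azide group, drawn with a formal negative charge in the reactant; in the mode that belongs to the single imaginary frequency of 709i cm-1 at the transition state, C4-N2 has the largest share of the stretching of the two forming and breaking bonds: 60%. Two of the changing bonds end at N8, one to each of its nitrogen neighbours. Added up over the changing bonds that end at one atom, the Wiberg orders at the reactant end of the path, at the transition state and at the product end come to: N8 (N8-N2 and N8-N3): 3.83, 3.38, 2.89, at the transition state neither lowest nor highest by as much as 0.10.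

For the opening of the carbon ring with closure onto the terminal nitrogen, through a ring of five reacting atoms at the transition state, the calculation gives a barrier of 48.4 kcal/mol in electronic energy above the minimum at the reactant end of the path at ωB97M-V/def2-TZVP//B3LYP-D3(BJ)/def2-SVP in the gas phase.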